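`Cl[C:5]([CH:4]=[CH2:3])=[CH2:9].N#CCOC(=O)[CH:2]=[CH2:1]`

Let us start with the bonds. C3-C1 forms and C9-C2 forms, and these two new bonds join the diene `Cl[C:5]([CH:4]=[CH2:3])=[CH2:9]` to the acrylate `N#CCOC(=O)[CH:2]=[CH2:1]`. Inside the diene, C3-C4 drops to a single bond and C5-C9 drops to a single bond, while C4-C5 rises to a double bond. In the acrylate, C1-C2 drops to a single bond. What we draw at the end is `N#CCOC(=O)[C@H:2]1[CH2:9][C:5](Cl)=[CH:4][CH2:3][CH2:1]1`, a cyclohexene in which C5 keeps its chlorine and C2 carries the ester group with the cyanomethyl end.

At the saddle point the reacting atoms form a ring of six atoms; the diene is s-cis and the approach is endo. All stationary points, the saddle point and the minima on both sides of it, were optimised at B3LYP-D3(BJ)/def2-SVP in the gas phase, and every other level we look at is a single point on those structures.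

Now the questions we want on the board. How high is the barrier at the level of the geometries? What does each other level give for it? What does the dispersion term contribute?

A word on bookkeeping: energies are given in electronic energy at B3LYP-D3(BJ)/def2-SVP in the gas phase, unless something else is named, and a barrier is counted from the separated molecules. For the step as optimised we get an 8.4 kcal/mol barrier in electronic energy above the separated molecules at B3LYP-D3(BJ)/def2-SVP in the gas phase, and the other side of the step lies at a -47.7 kcal/mol reaction energy in electronic energy between the separate, relaxed molecules of the two sides at B3LYP-D3(BJ)/def2-SVP in the gas phase.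

We take away the dispersion term and find a 19.7 kcal/mol barrier in electronic energy above the separated molecules at B3LYP/def2-SVP//B3LYP-D3(BJ)/def2-SVP in the gas phase. Put as a shift, at B3LYP-D3(BJ)/def2-SVP, in electronic energy, the D3(BJ) dispersion term lowers the barrier, counted from the separated molecules, by 11.3 kcal/mol.

Next we keep the dispersion term and change the basis set, which yields an 8.3 kcal/mol barrier in electronic energy above the separated molecules at B3LYP-D3(BJ)/6-31G(d)//B3LYP-D3(BJ)/def2-SVP in the gas phase. Here in electronic energy in the gas phase, the change from B3LYP-D3(BJ)/def2-SVP to B3LYP-D3(BJ)/6-31G(d)//B3LYP-D3(BJ)/def2-SVP moves the barrier, counted from the separated molecules, by 0.0 kcal/mol, which counts as about the same.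

With that second basis set we turn to another name on the list, and the calculation gives an 11.6 kcal/mol barrier in electronic energy above the separated molecules at M06-2X/6-31G(d)//B3LYP-D3(BJ)/def2-SVP in the gas phase. Against the level of the geometries, in electronic energy in the gas phase, the change from B3LYP-D3(BJ)/def2-SVP to M06-2X/6-31G(d)//B3LYP-D3(BJ)/def2-SVP raises the barrier, counted from the separated molecules, by 3.3 kcal/mol.

Back on the basis set of the geometries, two levels remain. For one of them, in electronic energy in the gas phase, the change from B3LYP-D3(BJ)/def2-SVP to PBE0-D3(BJ)/def2-SVP//B3LYP-D3(BJ)/def2-SVP lowers the barrier, counted from the separated molecules, by 1.5 kcal/mol. For the other, in electronic energy in the gas phase, the change from B3LYP-D3(BJ)/def2-SVP to ωB97X-D/def2-SVP//B3LYP-D3(BJ)/def2-SVP raises the barrier, counted from the separated molecules, by 4.9 kcal/mol.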